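Note to self on the ring opening `O[c:4]1[o:1][nH:5][cH:3]1>>[H]/[N:5]=[CH:3]\[C:4](O)=[O:1]`. The forecaster could see the drawn structures, the list of bonds that change, the level and the medium. It could see no length, no bond order and no energy from the calculation.

What the drawings show. The reactant `O[c:4]1[cH:3][nH:5][o:1]1` is a ring of four atoms, O1, N5, C3 and C4, with a hydroxyl group on C4 and a hydrogen on N5. The product `[H]/[N:5]=[CH:3]\[C:4](=[O:1])O` is an open chain. N5-O1 breaks. C3-N5 rises to a double bond, C4-C3 drops to a single bond, and C4-O1 rises to a double bond. The hydroxyl group stays on C4, which in the product is the carbon of a carboxylic acid group.

Now the forecast. The forecaster reasoned that the small ring would be eager to open. It thought the nitrogen-oxygen single bond should be weak because of lone pairs repelling each other on both atoms. It expected the product to gain two strong double bonds, and it expected one of them to join the hydroxyl group in an acid unit. The forecaster concluded that the product should lie very much below the reactant in energy. The forecaster inferred that the transition state would look like the reactant and called it early. The cost at the transition state was expected to be a partial loss of cyclic delocalisation plus some twisting toward the open arrangement. The forecaster judged that the barrier should stay below that of an all-carbon ring of this size. The breaking bond was expected to be stretched a good deal, though the forecaster thought the break would be incomplete.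

The energies are electronic energies at B3LYP-D3/TZVP in the gas phase, each side as the set optimised it: the energies and the saddle point come from the RGD1 data set, which assigned the saddle point to this reaction with a trained classifier and reports no path followed from it at a DFT level. Ours are the bond orders (Wiberg, IAO basis) and the IAO charges, at B3LYP-D3(BJ)/def2-SVP on the set's geometries. The set lists the step the other way round, so the barrier at the set's level is counted from the set's energies of the saddle point and of the side told here as the reactant.

Geometry comes before energies. The optimised saddle point has N5-O1 at 1.82 Å at the transition state. On that distance, the forecast of 1.90 Å for N5-O1 came out 0.08 Å too long, which counts as a hit. The bond orders give N5-O1 with a bond order of 0.67, and N5-O1 stands at 31% of its change in bond order. The other three ring bonds show C3-N5 with a bond order of 1.20, C4-C3 with a bond order of 1.48 and C4-O1 with a bond order of 1.22. The blind forecast that the transition state would be early holds: the transition state is early.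

Then the energies. The step comes with a -82.0 kcal/mol reaction energy. The way back faces a 92.8 kcal/mol reverse barrier above the product. For the forward direction the calculation finds a barrier of 10.8 kcal/mol above the reactant. Concerning this height, the blind forecast of 20.0 kcal/mol for the barrier came out 9.2 kcal/mol too high.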